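We begin with what is drawn on the board: `[C@]123C[C@@](CC[C@H]2c2cccc(c2[C@@H]1C(=O)OC)C)(C)C([C:2]3=[CH2:1])=O.C[CH:4]C>>c1(C)c2[C@@H]([C@]34C[C@](CC[C@H]3c2ccc1)(C([C:2]4[CH2:1][CH:4](C)C)=O)C)C(OC)=O`. Let us look at the reacting atoms of the substrate. C1 is a terminal methylene carbon, bearing two hydrogens and double-bonded to C2. C2 carries no hydrogen. One of its ring neighbours is a ketone carbonyl carbon, and the other is a quaternary carbon, which is itself next to the ring carbon bearing the methyl ester group. On the partner, C4 is the central carbon of the isopropyl radical, with two methyl groups and one hydrogen. As drawn, the step is an addition of a carbon radical to the unsubstituted end of an alkene that bears a carbonyl group. The drawing asks for one new bond: C1-C4 forms. C1-C2 drops to a single bond. In the product, C2 is the radical centre, bonded to the carbonyl carbon, and C1 is a methylene carbon between C2 and C4.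

We have three things to ask. How far apart are C1 and C4 in the transition structure? How does C1-C2 there compare with the same bond in the reactant and the product? How large is the barrier, and where does the step come out?

At the saddle point the computation gives a C1-C4 length of 2.38 Å in the transition structure, beside C1-C2 measuring 1.35 Å at the transition state. The reactant side shows a C1-C2 distance of 1.32 Å at the reactant end. The product side shows C1-C4 at 1.54 Å at the product end and a C1-C2 distance of 1.48 Å at the product end of the path.

Now for the energies: barriers count from the complex of the two partners, in gas-phase free energy (Grimme's treatment of low modes, 298 K, 1 atm). Structures and energies were computed with the neural network potential OrbMol v2. For this addition we find a barrier of 5.4 kcal/mol. The step comes out with a -25.8 kcal/mol reaction energy, from one end of the path to the other. The start is one located arrangement of the partners, in one conformer, which need not be the lowest. The potential was trained to match ωB97M-V in def2-TZVPD.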